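`C1CC12[CH:1]=[CH:4][CH:3]=[CH:2]2.C1CC1[CH:8]=[S:6]`

I take this one step at a time. Six reacting atoms form the ring at the transition state: C1, C4, C3, C2, S6 and C8. Here is the step as drawn: `C1CC12[CH:1]=[CH:4][CH:3]=[CH:2]2.C1CC1[CH:8]=[S:6]>>C1CC1[C@H:8]1[C@@H:1]2C3(CC3)[C@@H:2]([CH:3]=[CH:4]2)[S:6]1`. I read the left side. In the five-membered ring, C1 and C4 share a double bond, and so do C3 and C2. A spiro carbon joins C1 to C2 and also belongs to a three-membered ring. The partner has a carbon, C8, that bears a cyclopropyl group and is double-bonded to S6. Now the right side. Two bonds form: C1-C8 and C2-S6. C4-C3 rises to a double bond. C1-C4 drops to a single bond. C3-C2 drops to a single bond. C8-S6 drops to a single bond. The transition state is endo, with cyclopropyl as the reference group.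

As drawn, from left to right, this step is a hetero-Diels-Alder reaction of a diene with a thiocarbonyl compound.

How high is the saddle point? And when I say barrier, which number do I mean? I pin down my terms: here the level is ωB97M-V/def2-TZVP//B3LYP-D3(BJ)/def2-SVP in the gas phase, energies are told in electronic energy and a barrier is measured from the separated molecules, save where something else is named. The calculation gives a barrier that comes to 8.6 kcal/mol above the separated molecules, in electronic energy at ωB97M-V/def2-TZVP//B3LYP-D3(BJ)/def2-SVP in the gas phase. That is my starting point.

Now I walk through the kinds of energy, one at a time. With zero-point energy included, I have a barrier that comes to 9.8 kcal/mol above the separated molecules, in electronic energy with zero-point energy at ωB97M-V/def2-TZVP//B3LYP-D3(BJ)/def2-SVP in the gas phase. Enthalpy is next, and I write down a barrier that comes to 9.3 kcal/mol above the separated molecules, in enthalpy at ωB97M-V/def2-TZVP//B3LYP-D3(BJ)/def2-SVP in the gas phase.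

The free energy of activation is the difference in Gibbs free energy between the saddle point and the starting molecules, and it is the quantity that enters the rate constant.

The harmonic treatment gives a barrier that comes to 22.7 kcal/mol above the separated molecules, in free energy (harmonic, 1 atm) at ωB97M-V/def2-TZVP//B3LYP-D3(BJ)/def2-SVP in the gas phase. I switch to the low-mode treatment and note a barrier that comes to 23.1 kcal/mol above the separated molecules, in free energy (low modes after Grimme, 1 atm) at ωB97M-V/def2-TZVP//B3LYP-D3(BJ)/def2-SVP in the gas phase. Then I change the standard state, and the harmonic treatment gives a barrier that comes to 20.8 kcal/mol above the separated molecules, in free energy (harmonic, 1 M) at ωB97M-V/def2-TZVP//B3LYP-D3(BJ)/def2-SVP in the gas phase. The low-mode treatment in that same standard state gives a barrier that comes to 21.2 kcal/mol above the separated molecules, in free energy (low modes after Grimme, 1 M) at ωB97M-V/def2-TZVP//B3LYP-D3(BJ)/def2-SVP in the gas phase. Each of these describes the same saddle point.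

Where does the step lead? The step has a -17.4 kcal/mol reaction energy between the minima at the two ends of the path, in electronic energy at B3LYP-D3(BJ)/def2-SVP in the gas phase. It also has a -22.8 kcal/mol reaction energy between the minima at the two ends of the path, in electronic energy at ωB97M-V/def2-TZVP//B3LYP-D3(BJ)/def2-SVP in the gas phase.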